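In `CC(C)C(C)(C)[C:3]#[CH:9].C[B:7](Cl)[Cl:1]>>CC(C)C(C)(C)/[C:3](=[CH:9]/[B:7](C)Cl)[Cl:1]`, two bonds have to form, C9-B7 and C3-Cl1, and one has to break, B7-Cl1. As drawn, from left to right, this step is a haloboration of an alkyne, boron and the halogen adding to one side over four centres. Partner A is `[CH:9]#[C:3]C(C)(C)C(C)C`, which bears C3 and C9, and partner B is `C[B:7](Cl)[Cl:1]`, which bears Cl1 and B7. C9 is the end of the triple bond and carries one hydrogen. C3 is the other alkyne carbon, and its neighbour bears two methyl groups and an isopropyl group. B7 carries a methyl group and two chlorines. Cl1 has to move from B7 across to C3, while B7 goes to C9 with its methyl group and its remaining chlorine. The triple bond between C3 and C9 is drawn as a double bond in the product.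

Three things are open from the drawing. How far has each of the three bonds come at the saddle point? Which partner hands charge to which? And what does the whole change cost?

Start with the geometry. The saddle point shows C9-B7 at 1.67 Å and C3-Cl1 at 2.53 Å and B7-Cl1 at 1.98 Å at the transition state. Beside those lengths stand C9-B7 measuring 1.55 Å at the product end of the path and C3-Cl1 measuring 1.77 Å. Partner B starts with B7-Cl1 measuring 1.77 Å at the reactant end of the path.

Lengths alone give no percentage of progress, so bond orders come next. The bond orders are of Wiberg's kind, in the IAO basis and the charges are IAO charges, at B3LYP-D3(BJ)/def2-SVP. Bond by bond, C9-B7 has made 68% of its change in bond order at the transition state, while C3-Cl1 has made 20% of its change in bond order. B7-Cl1 has made 37% of its change in bond order. At the transition state, C9-B7 is further along than C3-Cl1, and at the transition state, C9-B7 is further along than B7-Cl1. Along the path, the saddle point is central.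

Now the direction of charge flow. Partner A has given up 0.39 e of charge at the transition state, and partner B has taken up 0.39 e of charge at the transition state. C3 starts with a charge of -0.01 e on C3 at the reactant end of the path, and next comes a charge of 0.22 e on C3 at the transition state. Cl1 starts with a charge of -0.07 e on Cl1 at the reactant end of the path, and next comes a charge of -0.24 e on Cl1 at the transition state. How do the frontier orbitals of the two partners line up? The gap from the HOMO of partner A to the LUMO of partner B at B3LYP-D3(BJ)/def2-SVP, 6.1 eV, is smaller than the gap from the HOMO of partner B to the LUMO of partner A at B3LYP-D3(BJ)/def2-SVP, 9.6 eV.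

Then the energy. Unless something else is named, an energy here is an electronic energy at ωB97M-V/def2-TZVP on geometries from B3LYP-D3(BJ)/def2-SVP in the gas phase and a barrier is counted from the separated molecules. What does it take to bend each partner into shape? The electronic distortion energy of partner A at B3LYP-D3(BJ)/def2-SVP in the gas phase, 20.5 kcal/mol, is smaller than that of partner B, 30.6 kcal/mol. Set against that cost stands an electronic interaction energy of -45.1 kcal/mol between the two distorted partners at the transition state at B3LYP-D3(BJ)/def2-SVP in the gas phase.

How high is the climb from the separated partners? The calculation gives a barrier that comes to 10.7 kcal/mol in electronic energy above the separated molecules at ωB97M-V/def2-TZVP//B3LYP-D3(BJ)/def2-SVP in the gas phase. Where does the step end? It closes with a -16.1 kcal/mol reaction energy in electronic energy between the separate, relaxed molecules of the two sides at ωB97M-V/def2-TZVP//B3LYP-D3(BJ)/def2-SVP in the gas phase.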